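What can be read off the drawing before any energy is known? Take `C[C:2](=[CH2:9])[O:7][CH2:3][C:1]#[C:4]c1ccc(Br)cc1>>C[C:2]([CH2:9][C:4](c1ccc(Br)cc1)=[C:1]=[CH2:3])=[O:7]`. The methylene end C9 is double-bonded to C2, which bears a methyl group and O7. O7 is joined to the methylene carbon C3, C3 to C1, and C1 is triple-bonded to C4, which bears the 4-bromophenyl ring. As drawn, C9-C4 forms and O7-C3 breaks, and the reacting atoms make a ring of six atoms at the transition state. The other member is `COC(=O)C[C:4]#[C:1][CH2:3][O:7][C:2](C)=[CH2:9]>>COC(=O)C[C:4]([CH2:9][C:2](C)=[O:7])=[C:1]=[CH2:3]`, with the same labels. What differs? On C4 a (methoxycarbonyl)methyl group stands in place of the ring, with a methylene carbon between C4 and the ester group. The change sits directly on an atom that gains a bond.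

What should such a swap do? The forecaster reasoned that the ring would conjugate with the triple bond in the reactant. It reasoned that the transition state should gain still more from the ring than the reactant would. The forecaster assumed that the bromine would change little. The forecaster thought that the methylene carbon would cut the ester group off from C4. The forecaster expected the 4-bromophenyl member to have the lower barrier, and it guessed a size for the gap.

Energies are given in electronic energy at ωB97M-V/def2-TZVP//B3LYP-D3(BJ)/def2-SVP in the gas phase and a barrier is counted from the reactant at its lowest located minimum, unless something else is named. The blind forecast that the 4-bromophenyl member would have the lower barrier does not hold: the barrier in electronic energy above the reactant at its lowest located minimum at ωB97M-V/def2-TZVP//B3LYP-D3(BJ)/def2-SVP in the gas phase for the 4-bromophenyl member, 32.8 kcal/mol, is higher than that for the (methoxycarbonyl)methyl member, 30.1 kcal/mol. How wide is the gap? In the calculation, the barrier in electronic energy above the reactant at its lowest located minimum at ωB97M-V/def2-TZVP//B3LYP-D3(BJ)/def2-SVP in the gas phase of the 4-bromophenyl member lies 2.7 kcal/mol above that of the (methoxycarbonyl)methyl member. The blind forecast of 2.0 kcal/mol for the gap by which the 4-bromophenyl member would lie below the other, both barriers taken in electronic energy above the reactant at its lowest located minimum at ωB97M-V/def2-TZVP//B3LYP-D3(BJ)/def2-SVP in the gas phase, came out 4.7 kcal/mol too large.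

Now the transition states themselves, and a word on terms: the charges are IAO charges and the bond orders are of Wiberg's kind, in the IAO basis, at B3LYP-D3(BJ)/def2-SVP. How far has C9-C4, the bond on the changed atom, come, how far O7-C3, and what charges do the reacting atoms carry? Set side by side, the two members are about the same in the mean share of their change in bond order that the two forming and breaking bonds have made, the charge on C9, the charge on O7, the charge on C3 and the charge on C4, all at the transition state. Turning to the (methoxycarbonyl)methyl member alone, C9-C4 and O7-C3 are about equally far along at the transition state of the (methoxycarbonyl)methyl member.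

How evenly do the two bonds change in each member? The synchronicity at the transition state of the (methoxycarbonyl)methyl member, 0.98, is larger than that at the transition state of the 4-bromophenyl member, 0.89.

Where does the step end? The drawn products are `[CH2:3]=[C:1]=[C:4]([CH2:9][C:2](C)=[O:7])c1ccc(Br)cc1` and `[CH2:3]=[C:1]=[C:4]([CH2:9][C:2](C)=[O:7])CC(=O)OC`, each with C1 between two double bonds and O7 as a carbonyl oxygen on C2. For these two ends, the reaction energy in electronic energy between the reactant and the product, each at its lowest located minimum at ωB97M-V/def2-TZVP//B3LYP-D3(BJ)/def2-SVP in the gas phase for the 4-bromophenyl member, -23.5 kcal/mol, is higher than that for the (methoxycarbonyl)methyl member, -26.0 kcal/mol.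

One check remains: what do the barriers look like at the level that gave the geometries? The barrier in electronic energy above the reactant at its lowest located minimum at B3LYP-D3(BJ)/def2-SVP in the gas phase for the (methoxycarbonyl)methyl member, 25.3 kcal/mol, is lower than that for the 4-bromophenyl member, 28.2 kcal/mol.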